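Let us start with the drawing: `CC/[CH:4]=[CH:1]/[CH2:8][SiH:7](C)C>>CC[C@H:4]([CH:1]=[CH2:8])[SiH:7](C)C`. On the left, Si7 carries a hydrogen and two methyl groups, and it sits on the methylene carbon C8. C8 is joined to C1, and C1 is double-bonded to C4, which bears a hydrogen and an ethyl group. On the right, Si7 keeps its three groups but sits on C4, and C4 also holds the hydrogen, the ethyl group and a vinyl group made of C1 and C8. As drawn, from left to right, this step is a 1,3-silyl shift of an allylsilane.

So what has to change? Si7-C4 forms and Si7-C8 breaks. C8-C1 rises to a double bond, and C1-C4 drops to a single bond. That leaves us with several open questions. How long are the two bonds at silicon at the transition state? How far has each one come, and where does the saddle point lie between the two ends?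

Bond orders are Wiberg bond orders in the IAO basis and charges are IAO charges, at B3LYP-D3(BJ)/def2-SVP. The saddle point shows 2.35 Å for Si7-C4 and 2.35 Å for Si7-C8 at the transition state. For scale, we can set beside these Si7-C8 at 1.90 Å at the reactant end of the path and Si7-C4 at 1.92 Å at the product end of the path.

Now for progress. We find an Si7-C4 bond order of 0.26 at the transition state and an Si7-C8 bond order of 0.24. Si7-C4 has made 28% of its change in bond order, and Si7-C8 has made 75% of its change in bond order. At the transition state, Si7-C8 is further along than Si7-C4. What about the carbon chain between them? There we have a C8-C1 bond order of 1.28 at the transition state and a C1-C4 bond order of 1.31. On average the two forming and breaking bonds stand at 51% of their change in bond order, and the saddle point is central. The path has a single stage.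

Which way does charge move on silicon and on C4? We read Si7 with a charge of 0.96 e at the reactant end of the path and Si7 with a charge of 1.05 e at the transition state. Beside those stand C4 with a charge of -0.15 e at the reactant end of the path and C4 with a charge of -0.27 e at the transition state.

How high is the pass? Unless something else is named, an energy here is a free energy (low modes after Grimme, 1 atm) at ωB97M-V/def2-TZVP on geometries from B3LYP-D3(BJ)/def2-SVP in the gas phase, and a barrier is counted from the reactant at its lowest located minimum. The calculation gives a barrier in free energy (low modes after Grimme, 1 atm) above the reactant at its lowest located minimum at ωB97M-V/def2-TZVP//B3LYP-D3(BJ)/def2-SVP in the gas phase that comes to 48.7 kcal/mol. And where does the step end? On the far side we arrive at a 2.9 kcal/mol reaction energy in free energy (low modes after Grimme, 1 atm) between the separate, relaxed molecules of the two sides at ωB97M-V/def2-TZVP//B3LYP-D3(BJ)/def2-SVP in the gas phase.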